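In `c1cc([C@@H:1]2[CH:6]=[CH:3][CH:7]=[CH:9]2)ccn1>>c1cc([C:1]2=[CH:6][CH:3]=[CH:7][CH2:9]2)ccn1`, the reacting carbon C1 carries two groups besides its ring neighbours C6 and C9: a pyridine ring, attached through the ring carbon opposite the nitrogen, and the hydrogen H1. The step drawn here, read from left to right, is a [1,5]-sigmatropic hydrogen shift. The reactant `[CH:3]1=[CH:6][CH:1](c2ccncc2)[CH:9]=[CH:7]1` is a cyclopentadiene, a five-membered carbocycle of C1, C6, C3, C7 and C9, in which C1 is the one saturated ring atom. Its two double bonds are C6-C3 and C7-C9, linked through the single bond C3-C7, and each of C6, C3, C7 and C9 bears one hydrogen. No atom carries a formal charge. The pyridine nitrogen lies outside the reacting atoms, and no bond of the pyridine ring changes in the step. The hydrogen H1 passes from C1 to the directly bonded ring atom C9: H1-C1 breaks and H1-C9 forms. One bond forms and one breaks, and the four remaining changes lie among the carbon-carbon bonds of the five-membered ring. C1-C6 rises to a double bond and C3-C7 rises to a double bond; C6-C3 drops to a single bond and C7-C9 drops to a single bond. The hydrogens on C6, C3 and C7 stay where they are. In the product `[CH:3]1=[CH:7][CH2:9][C:1](c2ccncc2)=[CH:6]1`, an isomer of the reactant, C9 is the saturated ring atom, a methylene carbon bearing the former H1 and its own hydrogen, while C1 has no hydrogen and holds the pyridine ring on a double-bond carbon. On geometries from B3LYP-D3(BJ)/def2-SVP throughout: electronic energies in the gas phase, with barriers from the reactant at its lowest located minimum. +0.9 kcal/mol: by so much this step's barrier moves from B3LYP/def2-SVP, 22.0 kcal/mol, to B3LYP-D3(BJ)/def2-SVP, 22.9 kcal/mol. For that change the class's median is -1.2 kcal/mol over 502 steps computed alike; eight of ten lie between -2.9 kcal/mol and +0.6 kcal/mol; this step lies over the upper end of that span. For a next step of this class computed alike: add the class's median to the barrier at B3LYP/def2-SVP and allow for 1.8 kcal/mol: so near the sum came to the barrier at B3LYP-D3(BJ)/def2-SVP in eight of ten or more of these steps. For this step the sum is 20.8 kcal/mol and the barrier at B3LYP-D3(BJ)/def2-SVP 22.9 kcal/mol: 2.1 kcal/mol apart, outside the allowance.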